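What separates the barrier of this one-molecule step between two kinds of calculation, where does the step stand in its class, and what is to be allowed for on a next step of that class? In the reactant `C#[C:3][CH2:4][N:7](N)C(C)=O`, C4 is a methylene carbon joined on one side to the alkyne carbon C3 and on the other to N7, and N7 carries an amino group and an acetyl group. The step as drawn is `C#[C:3][CH2:4][N:7](N)C(C)=O>>[H]/[C-:4]=[N+:7](\N)C(C)=O.C#[CH:3]`. A carbon-hydrogen bond forms, a carbon-carbon bond breaks, a carbon-hydrogen bond breaks and a carbon-nitrogen single bond becomes a double bond: this step and the other members of its class, steps that start from one molecule, taken from two public data sets and computed anew, share this pattern of bonds. The sorting looks at the changing bonds and at which of them share an atom, at nothing beyond in the molecule; the members hold up to 10 non-hydrogen atoms. One molecule gives two. The hydrogen H4 starts on C4 and ends on C3: C4-H4 breaks, C3-H4 forms, and C4-C3 breaks in the same step. The alkyne end departs as acetylene, `C#[CH:3]`, in which C3 now bears the former H4. In the other product, `[H]/[C-:4]=[N+:7](\N)C(C)=O`, C4-N7 rises to a double bond; C4 now bears one hydrogen and a formal negative charge, and N7 bears a formal positive charge. At the saddle point, C3, C4 and H4 form a three-membered ring, and N7 lies outside it. The geometries come from B3LYP-D3(BJ)/def2-SVP; the barriers, electronic energies in the gas phase, count from the minimum at the reactant end of the path. 89.6 kcal/mol at B3LYP-D3(BJ)/def2-SVP, 91.4 kcal/mol at ωB97M-V/def2-TZVP: this step's barrier moves by +1.8 kcal/mol between the two. Its class, 94 steps computed alike, has a median of +5.3 kcal/mol for that change, with eight of ten from +0.8 kcal/mol to +9.3 kcal/mol: this step lies inside that span. The rule to carry over to a next step of this class computed alike: barrier at B3LYP-D3(BJ)/def2-SVP plus the class's median gives the barrier at ωB97M-V/def2-TZVP, within 4.5 kcal/mol for eight of ten or more of the steps counted. With nothing added this step's barrier at B3LYP-D3(BJ)/def2-SVP lies 1.8 kcal/mol from the one at ωB97M-V/def2-TZVP; the class's median brings it to 94.9 kcal/mol, which is 3.5 kcal/mol off: within the allowance; here the barrier at B3LYP-D3(BJ)/def2-SVP taken as it is lies nearer than the sum. This step is itself among the 94 steps counted.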